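`N#C/[CH:4]=[CH:7]/Cl.C[C:3](=[O:2])[O:1][OH:5]>>N#C[C@@H:4]1[C@@H:7](Cl)[O:5]1.C[C:3]([OH:2])=[O:1]` sets a disubstituted alkene beside a peracid. The alkene carries a cyano group on one olefinic carbon and a chlorine on the other; the peracid is an acetyl group bound to a hydroperoxy unit. As drawn, C4-O5, C7-O5 and H5-O2 form, while O5-H5 and O5-O1 break, giving an epoxide and acetic acid. Partner A is `N#C/[CH:4]=[CH:7]/Cl`, which bears C4 and C7, and partner B is `C[C:3](=[O:2])[O:1][OH:5]`, which bears O1, O2, C3, O5 and H5. In the calculation each end of the path is one complex in which the molecules lie side by side.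

In e, and in the order reactant end of the path, transition state, product end, the named atoms bear these IAO charges, at B3LYP-D3(BJ)/def2-SVP: C4 -0.19, -0.15, 0.03; C7 -0.11, 0.01, 0.08; O5 -0.33, -0.33, -0.35; H5 0.35, 0.35, 0.35; O1 -0.15, -0.30, -0.49; C3 0.52, 0.52, 0.54; O2 -0.45, -0.48, -0.47.

O1 is the peroxide oxygen bound to the acyl carbon C3, and it becomes the carbonyl oxygen of the acid; on the way to the transition state O1 has become more negative by 0.15 e: the largest such shift among the named atoms. C7 is the olefinic carbon that carries the chlorine, and on the way to the transition state C7 has become more positive by 0.12 e: the largest such shift among the named atoms. For the alkene counted with its cyano group and its chlorine, partner A as a whole bears a net charge of +0.19 e at the transition state: it has given up that much negative charge to the other partner.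

Again reactant end, transition state, product end of the path: the Wiberg orders (IAO basis, at B3LYP-D3(BJ)/def2-SVP) of the bonds that change: C4-O5 0.00, 0.26, 0.90; C7-O5 0.00, 0.46, 0.94; H5-O2 0.07, 0.19, 0.77; O5-H5 0.78, 0.67, 0.08; O5-O1 0.97, 0.52, 0.00; O1-C3 1.10, 1.30, 1.74; C4-C7 1.81, 1.35, 0.95; C3-O2 1.74, 1.59, 1.13.

The terminal peroxide oxygen O5 is bound to H5 in the drawing and ends as the ring oxygen of the epoxide, bound to C7; at the transition state C7-O5, which forms, has gone through 48% of its change in bond order, the most among the bonds that form or break, and O5-H5, which breaks, through 16%, the least.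

Added up over the changing bonds that end at one atom, the Wiberg orders at the reactant end of the path, at the transition state and at the product end come to: O1 (O5-O1 and O1-C3): 2.07, 1.82, 1.74, at the transition state neither lowest nor highest by as much as 0.10; C7 (C7-O5 and C4-C7): 1.81, 1.81, 1.89, the same within 0.10 at all three.

For the delivery of O5 to the alkene carbons the computed path shows a 34.2 kcal/mol barrier in electronic energy above the separated molecules at ωB97M-V/def2-TZVP//B3LYP-D3(BJ)/def2-SVP in the gas phase.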